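`C[C:9]1=[C:1](F)[CH2:8][S:5](=O)(=O)[CH2:4]1>>C[C:9]([C:1](F)=[CH2:8])=[CH2:4].O=[S:5]=O`

`C[C:9]1=[C:1](C(F)(F)F)[CH2:8][S:5](=O)(=O)[CH2:4]1>>C[C:9]([C:1](C(F)(F)F)=[CH2:8])=[CH2:4].O=[S:5]=O`

The pair shown is made of two reactions of a single class: from left to right as drawn, a cheletropic loss of sulfur dioxide from a 3-sulfolene to a diene each time.

The frame of the reaction is common to the fluoro member and the trifluoromethyl member. Each left-hand side is one molecule, a five-membered ring of C9, C1, C8, S5 and C4, with two oxygen atoms on S5, a double bond between C9 and C1, and a methyl group on C9. Each right-hand side holds two molecules: sulfur dioxide, made up of S5 and its two oxygen atoms, and an open-chain diene with the main carbon chain C8, C1, C9, C4. The bonds C8-S5 and C4-S5 break, and the ring is open. No two atoms that are unbonded on the left-hand side are bonded on the right-hand side. C8-C1 rises to a double bond, C9-C4 rises to a double bond, and C1-C9 drops to a single bond. The one group that is changed sits on C1 on both sides: a fluorine atom in the fluoro member, a trifluoromethyl group, attached through its carbon atom, in the trifluoromethyl member. C1 is itself an atom whose bonds change, as C8-C1 and C1-C9 both end there. It is also next to C8, one of the two carbon atoms bonded to S5 on the left-hand side.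

Neither the kind of energy nor the medium changes: each number is an electronic reaction energy in the gas phase; both reaction energies are defined alike: the difference between the separate, relaxed molecules of the two sides, with the left-hand side subtracted; which member has the lower, that is the more negative, reaction energy is said only for differences above 1.0 kcal/mol; the structures of reactants and products were optimised once, at B3LYP-D3(BJ)/def2-SVP, and both levels use them.

For the reaction energy at B3LYP/def2-SVP the calculation returns -1.2 kcal/mol for the fluoro member and 1.6 kcal/mol for the trifluoromethyl member: the fluoro member is lower in reaction energy by 2.8 kcal/mol.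

The fluoro member's reaction energy at B3LYP-D3(BJ)/def2-SVP amounts to 5.1 kcal/mol, the trifluoromethyl member's to 8.0 kcal/mol: a difference of 2.9 kcal/mol, and the fluoro member lies lower.

The difference, the trifluoromethyl member's reaction energy less the fluoro member's, is itself a reaction energy: that of a formal exchange, the trifluoromethyl member's reaction run forwards and the fluoro member's run backwards.

As the level changes, the fluoro member's reaction energy shifts by +6.3 kcal/mol, the trifluoromethyl member's by +6.4 kcal/mol; the difference was +2.8 kcal/mol and becomes +2.9 kcal/mol: a change of 0.1 kcal/mol.

In this class, where 397 pairs of 293 reactions are counted, a reaction energy shifts by 7.8 kcal/mol in the median, a difference by 0.3 kcal/mol (sizes only); eight in ten differences change by 0.9 kcal/mol at most; 300 pairs can be ranked at B3LYP/def2-SVP, and at B3LYP-D3(BJ)/def2-SVP the ranking is unchanged in 284, reversed in none and lost, as too close, in 16; this pair was itself counted.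

Looking ahead to the next pair of this class, the difference at B3LYP/def2-SVP is kept as the estimate at B3LYP-D3(BJ)/def2-SVP, with 0.9 kcal/mol either way covering eight cases out of ten; in 284 of the 300 ranked pairs the lower member stays the same; one reaction energy alone shifts by 7.8 kcal/mol in the median, at least double the 0.3 kcal/mol of a difference; what is measured is the change of level, not the error of either level.

This pair's own difference changes by 0.1 kcal/mol between the two settings, within the rule's 0.9 kcal/mol; the ranking is the same both times: the fluoro member lies lower at B3LYP/def2-SVP and at B3LYP-D3(BJ)/def2-SVP.

How often such an estimate holds was counted on some computed cases of the class; for further cases it may hold less often.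

With the geometries unchanged, a better level, ωB97M-V/def2-TZVP, gives reaction energies of +15.1 kcal/mol for the fluoro member and +17.4 kcal/mol for the trifluoromethyl member.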